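Which bonds change, and between which labelled atoms, in the step `CC[N:6]=[N+:8]=[N-:2].Clc1ccc([C:1]#[CH:4])cc1>>CC[n:6]1[n:8][n:2][cH:4][c:1]1-c1ccc(Cl)cc1`? As drawn, from left to right, this step is a 1,3-dipolar cycloaddition of an azide to an alkyne. Two bonds have to be made: N6-C1, from the nitrogen bearing the ethyl group to the carbon bearing the aryl ring, and N2-C4, from the terminal nitrogen to the carbon bearing the hydrogen. Neither molecule loses an atom. The azide `CC[N:6]=[N+:8]=[N-:2]` is a chain of three nitrogens, with a formal positive charge on N8 in the middle and a formal negative charge on N2 at the end. The alkyne `[CH:4]#[C:1]c1ccc(Cl)cc1` has its triple bond at the end of the molecule, and the benzene ring on C1 has a chlorine opposite that attachment. The product `CC[n:6]1[n:8][n:2][cH:4][c:1]1-c1ccc(Cl)cc1` is a five-membered triazole ring running N6, N8, N2, C4, C1, with no formal charge on any atom. The double bonds N6-N8 and N8-N2 of the azide and the triple bond C1-C4 of the alkyne are ring bonds in the product. The ethyl group and the chlorophenyl group stand on neighbouring ring atoms. The level is B3LYP-D3(BJ)/def2-SVP throughout, and the kind of energy is electronic; a solvent model enters by single points alone, on the geometries optimised in the gas phase; each barrier stands above the separated molecules. This step has a barrier of 14.9 kcal/mol in a conductor-like polarizable continuum model of acetonitrile and one of 14.1 kcal/mol in the SMD (solvation model based on density) continuum model of acetonitrile; that makes a shift of -0.8 kcal/mol. Looking at all 465 counted steps of this class, the barrier shifts by a median of -1.1 kcal/mol, in eight of ten steps by -1.3 kcal/mol to -0.8 kcal/mol; this step, itself counted, lies at the upper edge of that span. If a further step of this class is in question, take 1.1 kcal/mol off the value in the conductor-like model of acetonitrile, and the result estimates that step's barrier in the SMD model of acetonitrile, plus or minus 0.3 kcal/mol, the span's greatest distance from the median; the margin tells how well the one model's barrier can stand in for the other's, nothing on either model's accuracy. On the present step 14.9 kcal/mol less 1.1 kcal/mol comes out at 13.8 kcal/mol; the barrier computed in the SMD model of acetonitrile is 14.1 kcal/mol, so that 0.3 kcal/mol lies between the two, inside the margin; the barrier in the conductor-like model of acetonitrile, left as it is, lies 0.8 kcal/mol from the value computed in the SMD model of acetonitrile.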